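Read from the structures as drawn, a difluoromethyl group sits on one reacting carbon, and a methoxy group and a ketone carbonyl carbon sit on another: `FC(F)[C:5]#[N+:2][S-:4].CO[C:1]1=[CH:6]CCC1=O>>CO[C@:1]12C(=O)CC[C@H:6]1[S:4][N:2]=[C:5]2C(F)F`. As drawn, from left to right, this step is a 1,3-dipolar cycloaddition of a nitrile sulfide to an alkene.

In the nitrile sulfide `FC(F)[C:5]#[N+:2][S-:4]`, C5 carries the difluoromethyl group and is joined by a triple bond to N2. N2 is bonded to S4. The formal positive charge stands on N2 and the formal negative charge on S4, and the reacting ends of this three-atom chain are C5 and S4.

The alkene `CO[C:1]1=[CH:6]CCC1=O` is a five-membered carbocycle with its C1-C6 double bond inside the ring. C1 bears the methoxy group through its oxygen and is bonded to the ring's ketone carbonyl carbon. C6 bears one hydrogen and is bonded to a ring methylene carbon. A second methylene carbon links that one to the carbonyl carbon, which closes the ring.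

Two bonds form between the molecules. C5-C1 is a new bond from the carbon end of the chain to the methoxy-bearing alkene carbon, and S4-C6 is a new bond from the sulfur end to the alkene carbon that bears hydrogen. C5-N2 drops to a double bond, and C1-C6 drops to a single bond.

The product `CO[C@:1]12C(=O)CC[C@H:6]1[S:4][N:2]=[C:5]2C(F)F` has a new five-membered ring of C1, C6, S4, N2 and C5, fused to the carbocycle along C1-C6, and it carries no formal charges. C1 now bears the methoxy group and three carbon neighbours, with C5 the new one. C6 bears sulfur beside its hydrogen, C5 keeps the difluoromethyl group, and C1 and C6 are drawn as stereocentres.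

In this class two molecules meet at the saddle point; level, geometries and harmonic frequencies: B3LYP-D3(BJ)/def2-SVP, gas phase; both barriers count from the separated molecules. Vibrations keep half a quantum each even at absolute zero: the zero-point energy; its change on the way to the saddle point goes into the barrier. A correction of +0.9 kcal/mol leads from 2.1 kcal/mol in electronic energy to 3.0 kcal/mol with zero-point energy. In the 491 reactions counted for this class the median correction is +1.0 kcal/mol, four in five from +0.7 kcal/mol to +1.3 kcal/mol. For a further reaction of the class: its electronic barrier plus 1.0 kcal/mol, margin 0.3 kcal/mol: enough in at least four of five counted reactions. 2.1 kcal/mol plus 1.0 kcal/mol makes 3.1 kcal/mol; computed: 3.0 kcal/mol; the gap, 0.1 kcal/mol, lies inside the margin.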